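`[H]/N=[C:3](/[OH:6])[C:4](C)(C)[C:7](N)=O`

Begin with what hangs on the reacting carbons of `[H]/N=[C:3](/O)[C:4](C)(C)[C:7](N)=[O:9]`. C4 is a quaternary centre: it carries two methyl groups and is bonded to both C3 and C7. C3 bears a hydroxyl group and a doubly bonded nitrogen with its hydrogen. C7 bears an amino group and the carbonyl oxygen, O9 in this drawing. The molecule therefore has one oxygen on each side of C4, and each can be drawn bonded to the carbon on the other side.

Channel 2 uses the carbonyl oxygen: `[H]/N=[C:3](/O)[C:4](C)(C)[C:7](N)=[O:9]>>[H]/N=[C:3](/O)[O:9][C:7](N)=[C:4](C)C`. C3-O9 forms and C4-C3 breaks. C4-C7 rises to a double bond and C7-O9 drops to a single bond. The product side is one molecule. The reacting atoms C3, C4, C7 and O9 form a ring of four atoms at the transition state.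

Channel 1 uses the hydroxyl oxygen, labelled O6 in `[H]/N=[C:3](/[OH:6])[C:4](C)(C)[C:7](N)=O`. Its reaction is `[H]/N=[C:3](/[OH:6])[C:4](C)(C)[C:7](N)=O>>C[C:4](C)=[C:3]=N.N[C:7](=O)[OH:6]`. C7-O6 forms, C4-C7 and C3-O6 break, and C4-C3 rises to a double bond. The product side is two molecules, `C[C:4](C)=[C:3]=N` and `N[C:7](=O)[OH:6]`. Here the reacting atoms C3, C4, C7 and O6 form a ring of four atoms at the transition state.

The forecaster reasoned that the amino group on C7 would push electron density onto O9 and make it a good internal nucleophile. It thought that C3 would be electrophilic with both a nitrogen and a hydroxyl group on it. The electrons left on C4 should fall into a double bond with C7, and the two methyl groups should help that double bond. The forecaster judged that the hydroxyl oxygen in channel 1 would be a poorer nucleophile and that C7 would be a sluggish electrophile. It argued that the transition state of channel 1 would carry a large share of the cost of building the cumulated carbon unit. The forecaster expected that channel 2 would have the clearly lower barrier and guessed a figure for the gap.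

For the energies that follow, barriers are counted from the reactant as the data set optimised it on its own; unless something else is named they are given in electronic energy, in the gas phase, at B3LYP-D3/TZVP. The energies are the RGD1 data set's own, at B3LYP-D3/TZVP; the set assigned each saddle point to its reaction with a trained classifier and reports no path followed from any of them at a DFT level; bond orders and charges are ours, at B3LYP-D3(BJ)/def2-SVP on the data set's geometries. The blind forecast that channel 2 would have the lower barrier holds: the barrier in electronic energy at B3LYP-D3/TZVP in the gas phase (above the reactant as the data set optimised it on its own) on channel 2, 69.1 kcal/mol, is lower than that on channel 1, 78.7 kcal/mol. On the size of the gap, the blind forecast of 8.0 kcal/mol for the gap by which channel 2 would lie below the other, both barriers taken in electronic energy at B3LYP-D3/TZVP in the gas phase (above the reactant as the data set optimised it on its own), came out 1.6 kcal/mol too small, which counts as a hit.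

Now the saddle points themselves. By bond order is meant the Wiberg bond order in the IAO basis, by charge the IAO charge, at B3LYP-D3(BJ)/def2-SVP on the data set's geometries. Take the ring with O9: the two forming and breaking bonds have made 60% of their change in bond order on average at the transition state of channel 2, and the transition state of channel 2 is late. Take the ring with O6: the three forming and breaking bonds have made 56% of their change in bond order on average at the transition state of channel 1, and the transition state of channel 1 is central. This ring has three bonds forming or breaking, and the one to compare with the others is C4-C7. At the transition state of channel 1, C4-C7 is less advanced than C7-O6, and C3-O6 is further along than C4-C7 at the transition state of channel 1.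

Now the product sides. The reaction energy in electronic energy at B3LYP-D3/TZVP in the gas phase (between the molecules of the two sides, each as the data set optimised it on its own) on channel 2, 28.3 kcal/mol, is lower than that on channel 1, 30.7 kcal/mol.

Back to the barriers. Channel 2 has the lower barrier of the two channels told here, and the barrier in electronic energy at B3LYP-D3/TZVP in the gas phase (above the reactant as the data set optimised it on its own) of channel 2 lies 9.6 kcal/mol below that of channel 1.

What sets the two saddle points apart? How even is the change across the bonds at each one? The synchronicity at the transition state of channel 2, 1.00, is larger than that at the transition state of channel 1, 0.78.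

Next comes C4, the carbon that loses one of its bonds to a ring partner in each channel. The charge on C4 at the transition state of channel 1, -0.08 e, is more positive than that at the transition state of channel 2, -0.14 e.

Does the charge on C4 go along with the barrier in this pair?

In this pair the lower barrier in electronic energy at B3LYP-D3/TZVP in the gas phase goes with the more negative charge on C4 at the transition state.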